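How far along its path does the saddle point of this step lie, and does the step go with its class in that respect?

At the reactant end of the path, before any bond has started to change, the molecule is the left-hand structure of the reaction `c1ccc(-c2ccc[c:9]([N+:2]#[C-:4])c2)cc1>>c1ccc(-c2ccc[c:9]([C:4]#[N:2])c2)cc1`.

The step drawn here, read from left to right, is a rearrangement of an isocyanide to a nitrile.

The left-hand molecule is a biphenyl: two benzene rings joined by a single carbon-carbon bond, with an isocyano group on one of the two rings. In that group the ring carbon C9 is bonded to N2, and N2 is triply bonded to C4. The formal charges stand on this pair of atoms: plus on N2, minus on C4. C4 is the end of the chain and bears nothing else.

The right-hand molecule holds the same atoms. It is again a biphenyl, now with a cyano group on the same ring position. Here C9 is bonded to C4, C4 is triply bonded to N2, and N2 is the end of the chain. The drawing puts a formal charge on neither atom. The sequence of atoms from the ring outward is C9, N2, C4 on the left and C9, C4, N2 on the right.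

Two bonds change, one on each side of the arrow. C9-N2 breaks. C9-C4 forms. Each of these two bonds ends at C9, and C9 stands in the same ring in both structures. N2 and C4 are joined by a triple bond in both structures.

Now the groups at the reacting atoms. C9 is a ring carbon, and its two ring neighbours each bear a hydrogen, so both positions next to C9 are unsubstituted. The phenyl group stands meta to C9: one ring carbon lies between them on the short way round the ring, and three on the other. All four of these ring carbons bear a hydrogen. N2 and C4 bear no substituent of their own in either structure. The phenyl group and the ring hydrogens are drawn alike on the two sides of the arrow. The reacting atoms are therefore C9, N2 and C4, with the phenyl group at the meta position of the ring that holds C9.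

At B3LYP-D3(BJ)/def2-SVP in the gas phase: electronic energies, counted from the minimum at the reactant end of the path; a bond's progress is the share made of its change in Wiberg bond order between the path's two ends. 42.2 kcal/mol is the barrier, -19.2 kcal/mol the reaction energy. At the saddle point C9-C4 measures 1.64 Å (bond order 0.68) and C9-N2 measures 1.79 Å (bond order 0.45). 61%: so far, on the mean, the two forming and breaking bonds have come at the saddle point; over 195 steps of the class, computed alike, the median is 61%, and the middle eight tenths run from 53% to 62%: this step lies at that median. Beside two other classes computed alike, from the most downhill on, each with its median reaction energy and the median of how far the bonds have come at its saddle points: a Diels-Alder reaction with an alkyne as the dienophile, 78 steps: -54.9 kcal/mol, 29%; this step's class, 195 steps: -19.3 kcal/mol, 61%; an electrocyclic ring opening of a cyclobutenone to a vinylketene, 632 steps: -1.5 kcal/mol, 59%. A next step of this step's class has 8 points to allow for around the class's median: eight of ten or more of its steps keep within that.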